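Shown `c1ccc([N+:5](=[CH2:7])[O-:6])cc1.O=C[CH:9]=[CH2:2]>>O=C[C@@H:9]1[O:6][N:5](c2ccccc2)[CH2:7][CH2:2]1`, the forecaster thought at once of a dipole adding across a double bond. The step drawn here, read from left to right, is a 1,3-dipolar cycloaddition of a nitrone to an alkene. Partner A is `[CH2:7]=[N+:5]([O-:6])c1ccccc1`, which bears N5, O6 and C7, and partner B is `[CH2:2]=[CH:9]C=O`, which bears C2 and C9. In the drawing, N5 carries the phenyl ring and is bonded to both O6 and C7, and the formyl group stands on C9, while C2 is a bare methylene end. N5 bears a formal positive charge and O6 a formal negative one. Two bonds form, C7-C2 and O6-C9, and the product holds a ring of five atoms: C9, O6, N5, C7 and C2.

What would the two forming bonds look like at the transition state? The forecaster mistook C7 for the more nucleophilic end of the dipole, which in a nitrone is the oxygen. From that premise it reasoned that C7 would reach toward C2, the electrophilic end of the conjugated enal. O6 should close more slowly onto C9, the substituted carbon. The forecaster concluded that the C7-C2 distance should be noticeably shorter than the O6-C9 distance. Both partial bonds should still be long.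

How high should the climb be? The forecaster reasoned that the formyl group would lower the empty orbital of the alkene. It assumed that the unsubstituted nitrone carbon would be easy to reach. The phenyl ring on N5 should somewhat deactivate the dipole, but the forecaster judged the partners to be small otherwise. Counting from a weakly bound complex should add somewhat to the hurdle.

And where on the path should the transition state lie? The forecaster expected a clearly exothermic reaction. It concluded that the transition state would lie early, with the forming bonds still long.

What does the calculation find at the saddle point? The path runs in one stage, through a structure with a single imaginary frequency of 326i cm-1. C7-C2 makes up 86% of the stretching of the two forming bonds in the imaginary mode, and O6-C9 makes up 14% of the stretching of the two forming bonds in the imaginary mode. How long are the two forming bonds there? The optimised geometry has a C7-C2 distance of 2.09 Å at the transition state. The forecast of 2.18 Å for C7-C2 came out 0.09 Å too long, which counts as a hit. Across the oxygen end, the structure shows an O6-C9 distance of 2.38 Å. The forecast of 2.40 Å for O6-C9 came out 0.02 Å too long, which counts as a hit. The finished ring has a C7-C2 distance of 1.54 Å at the product end of the path and an O6-C9 distance of 1.45 Å.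

How high is the climb to that structure? What follows is electronic energy at ωB97M-V/def2-TZVP on geometries from B3LYP-D3(BJ)/def2-SVP in the gas phase, with each barrier counted from the complex of the two partners, wherever nothing else is named. The calculation gives a barrier that comes to 10.5 kcal/mol in electronic energy above the complex of the two partners at ωB97M-V/def2-TZVP//B3LYP-D3(BJ)/def2-SVP in the gas phase. The blind forecast of 12.0 kcal/mol for the barrier in electronic energy above the complex of the two partners at ωB97M-V/def2-TZVP//B3LYP-D3(BJ)/def2-SVP in the gas phase came out 1.5 kcal/mol too high, which counts as a hit. Beyond the saddle point the path ends at the product, with a reaction energy of -30.9 kcal/mol in electronic energy between the minima at the two ends of the path at ωB97M-V/def2-TZVP//B3LYP-D3(BJ)/def2-SVP in the gas phase.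

What remains is the place of the transition state on the path. The answer lies in the bonds, and the charges are IAO charges and the bond orders are of Wiberg's kind, in the IAO basis, at B3LYP-D3(BJ)/def2-SVP. The two new bonds come out as C7-C2 with a bond order of 0.43 at the transition state and O6-C9 with a bond order of 0.21. Within the partners stand C7-N5 with a bond order of 1.32, C2-C9 with a bond order of 1.50 and N5-O6 with a bond order of 1.27. C7-C2 has covered 42% of the way to its product bond order, and O6-C9 has covered 21% of the way to its product bond order. The two forming bonds have made 32% of their change in bond order on average. At the transition state, C7-C2 is further along than O6-C9. The blind forecast that the transition state would be early holds: the transition state is early.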